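The case is drawn as `CCOc1cccc([C:7]#[N+:2][S-:1])c1.[CH:5]#[CH:6]>>CCOc1cccc(-[c:7]2[n:2][s:1][cH:6][cH:5]2)c1`. On the left side, C7 bears a benzene ring, and an ethoxy group stands on that ring in the meta position relative to C7. C7 is bonded to N2 and N2 to S1, with a formal positive charge on N2 and a formal negative charge on S1. The partner consists of two carbons, C5 and C6, and each carries one hydrogen. No substituent therefore stands on either alkyne carbon, and the one group attached to the reacting atoms is the benzene ring on C7. Two bonds form, C7-C5 and S1-C6. The product as drawn holds a five-membered ring in which sulfur is bonded to nitrogen, and the ethoxy-bearing benzene ring stays attached to it.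

As drawn, from left to right, this step is a 1,3-dipolar cycloaddition of a nitrile sulfide to an alkyne.

The saddle point and the minima on both sides were optimised at B3LYP-D3(BJ)/def2-SVP, and PBE0-D3(BJ)/def2-SVP and ωB97M-V/def2-TZVP enter as single points on those structures. Two questions are open. How far does the barrier differ from one of these levels to the next? And what reaction energy does each of them assign? The discussion covers this one saddle point alone, and it names no level as the right one. Barriers are counted from the separated molecules; unless something else is named they are given in electronic energy, in the gas phase, at B3LYP-D3(BJ)/def2-SVP.

The first level to consider keeps the basis set of the optimisation and changes the functional. Set against B3LYP-D3(BJ)/def2-SVP, PBE0-D3(BJ)/def2-SVP//B3LYP-D3(BJ)/def2-SVP moves the barrier, counted from the separated molecules, by 0.7 kcal/mol, which counts as about the same, both in electronic energy in the gas phase. The second level differs from the level of the optimisation in both functional and basis set. Set against B3LYP-D3(BJ)/def2-SVP, ωB97M-V/def2-TZVP//B3LYP-D3(BJ)/def2-SVP raises the barrier, counted from the separated molecules, by 4.1 kcal/mol, both in electronic energy in the gas phase.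

Now the barriers themselves, in the same order of levels. Keeping the structures of the saddle point and of the minima on both sides as B3LYP-D3(BJ)/def2-SVP gave them, the barrier in electronic energy above the separated molecules in the gas phase is 7.3 kcal/mol at B3LYP-D3(BJ)/def2-SVP, 6.6 kcal/mol at PBE0-D3(BJ)/def2-SVP and 11.4 kcal/mol at ωB97M-V/def2-TZVP.

The remaining question concerns the two ends of the step, the separated reactants and the product `CCOc1cccc(-c2ccsn2)c1`. The calculation assigns the step a reaction energy in electronic energy between the separate, relaxed molecules of the two sides at B3LYP-D3(BJ)/def2-SVP in the gas phase that comes to -82.6 kcal/mol. Next comes a reaction energy in electronic energy between the separate, relaxed molecules of the two sides at PBE0-D3(BJ)/def2-SVP//B3LYP-D3(BJ)/def2-SVP in the gas phase that comes to -93.4 kcal/mol. The last entry is a reaction energy in electronic energy between the separate, relaxed molecules of the two sides at ωB97M-V/def2-TZVP//B3LYP-D3(BJ)/def2-SVP in the gas phase that comes to -88.2 kcal/mol.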